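`[Au+:5]<-1(<-[C:3]2N(CCN2c2c(C)cc(C)cc2C)c2c(C)cc(cc2C)C)<-[C:4](#[C:2]1C)c1cc(cc(Nc2c3c(c([N+]([O-])=O)cc2)nc[nH]c3=O)c1[NH2:1])C`

Start with the organic partner: a benzene ring carrying a methyl-capped alkyne, C4-C2, and both alkyne carbons sit on gold, Au5. Here is the step: `[Au+:5]<-1(<-[C:3]2N(CCN2c2c(C)cc(C)cc2C)c2c(C)cc(cc2C)C)<-[C:4](#[C:2]1C)c1cc(cc(Nc2c3c(c([N+]([O-])=O)cc2)nc[nH]c3=O)c1[NH2:1])C>>[Au:5](<-[C:3]1N(c2c(C)cc(C)cc2C)CCN1c1c(cc(cc1C)C)C)[C:4]1=[C:2](C)[NH2+:1]c2c(cc(C)cc12)Nc1c2c(c(cc1)[N+]([O-])=O)nc[nH]c2=O`. An arrow shows a ligand atom that lends electrons to the metal, and neighbouring carbons with arrows are held side-on as one unit. Energies and coordinates stem from the neural network potential OrbMol v2. On the benzene ring, the amino group of N1 stands next to the ring carbon that bears C4. Beside that amino group, an amine linker leads to a quinazolinone with a nitro group. The ring also bears a methyl group. What else sits on the metal? At the start Au5 holds a dimesityl imidazolidinylidene carbene. The step is the attack of an ortho heteroatom on an aryl alkyne bound to gold. Which atoms move? As drawn, C2-N1 forms while Au5-C2 breaks. Now read the right side of the drawing: C4 and C2 stand in a new ring with N1 and an edge of the benzene ring, and C2 keeps its methyl group. Au5 stays on C4 and on the carbene carbon C3. The formal plus sits on Au5 at the start and on N1 at the end. The complex is a singly charged cation, taken without a counterion.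

How far apart are C2 and N1 at the top of the barrier? At the top of the barrier C2-N1 is 2.28 Å, in the final form 1.52 Å. And what happens to the gold's hold on the alkyne? Au5-C2 passes from 2.24 Å through 2.69 Å at the top of the barrier to 3.05 Å. Au5-C4 runs from 2.24 Å through 2.08 Å at the top of the barrier to 2.04 Å. What does the alkyne itself do? C4-C2 passes from 1.23 Å in the starting form to 1.26 Å at the top of the barrier and to 1.33 Å in the final form. In the starting form the angle Au5-C4-C2 is 74°, at the top of the barrier 105°, in the final form 129°. And the carbene? Au5-C3 moves from 2.04 Å in the starting form to 2.03 Å at the top of the barrier and to 2.04 Å in the final form. The angle C3-Au5-C4 is 177° both at the top of the barrier and in the final form.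

Now turn to the energies. OrbMol v2 was fitted to ωB97M-V/def2-TZVPD, and a small network taught at that level on similar steps corrected the electronic energies. Zero-point energy is left out of the electronic energies. Counting starts at the starting form, with gas-phase electronic energy, if nothing else is said. The step costs a 13.4 kcal/mol barrier in electronic energy. One initial conformer underlies the barrier. The end lies 6.3 kcal/mol below the start in electronic energy. Add to that a barrier that comes to 19.7 kcal/mol in electronic energy for the way back. The step also takes a barrier that comes to 14.1 kcal/mol in free energy (298 K, one atmosphere, Grimme's treatment of low modes). Thermal terms come from the uncorrected potential. In free energy at 298 K the end lies at -1.6 kcal/mol against the start.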